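`C=[N:6]/C=[C:3](/C)[C:5](=C)C`

Two bonds to deal with. C5-N6 forms. C3-C5 breaks. I start from `C=[N:6]/C=[C:3](/C)[C:5](=C)C`. C5 is the inner carbon of an isopropenyl group, and it hangs on C3. C3 also bears a methyl group and is doubly bonded to the carbon next to N6. N6 itself carries a methylene end through a double bond.

Now the product, `C=[N+:6](/C=[C-:3]/C)[C:5](=C)C`. The isopropenyl group has left C3 and sits on N6. N6 has one added bond and a formal positive charge. C3 has given up one bond and has a formal negative charge. Both charges are in one molecule. The whole group moves from carbon to nitrogen, across the one carbon that lies between them.

I commit to that picture. Next I need energies, and energies need a convention: barriers are counted from the minimum at the reactant end of the path; unless something else is named they are given in electronic energy, in the gas phase, at B3LYP-D3(BJ)/def2-SVP. The saddle point and the minima on both sides were optimised at that level. The other levels are single points on those geometries.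

What is open? How high is the barrier for this migration? How does the number differ at the second level? How does it differ at the third level?

Shifts come ahead of the barriers. I take the second level: in electronic energy in the gas phase, the change from B3LYP-D3(BJ)/def2-SVP to B3LYP/def2-SVP//B3LYP-D3(BJ)/def2-SVP moves the barrier, counted from the minimum at the reactant end of the path, by 0.0 kcal/mol, which counts as about the same. Then the third level: in electronic energy in the gas phase, the change from B3LYP-D3(BJ)/def2-SVP to ωB97M-V/def2-TZVP//B3LYP-D3(BJ)/def2-SVP moves the barrier, counted from the minimum at the reactant end of the path, by 0.2 kcal/mol, which counts as about the same.

Now the barriers themselves, same order of levels. For the geometry's own level the calculation finds a barrier of 82.0 kcal/mol in electronic energy above the minimum at the reactant end of the path at B3LYP-D3(BJ)/def2-SVP in the gas phase. The single points at the second level yield a barrier of 82.0 kcal/mol in electronic energy above the minimum at the reactant end of the path at B3LYP/def2-SVP//B3LYP-D3(BJ)/def2-SVP in the gas phase. The third level has a barrier of 82.2 kcal/mol in electronic energy above the minimum at the reactant end of the path at ωB97M-V/def2-TZVP//B3LYP-D3(BJ)/def2-SVP in the gas phase.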